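Let us put on the board what the forecaster could see, and what stayed hidden from it. It saw the two drawn structures, the list of bonds that change, and the method and medium that the calculation uses. It saw no energy, no length and no bond order.

The reactant is `C[C:1]1=[CH:4][C:3](O)(O)[C:6]1=O`, a ring of four carbon atoms. C1 bears the methyl group and is doubly bonded to C4. C3 bears two hydroxyl groups. C6 is the carbonyl carbon, and it sits between C3 and C1. The product is `C[C:1](=[C:6]=O)[CH:4]=[C:3](O)O`, an open chain. C3-C6 breaks, and no new bond forms. C3-C4 rises to a double bond, C1-C4 drops to a single bond, and C6-C1 rises to a double bond, so C6 ends up doubly bonded on both sides, to C1 and to its oxygen. All four ring atoms take part.

Now the forecast. The forecaster reasoned that the two hydroxyl groups on C3 would feed their lone pairs into the end of the breaking bond. It thought that C3 would turn electron-poor as the bonding electrons move toward C6, and that the oxygen atoms would steady this. The methyl group on C1 was expected to change the barrier only slightly. The forecaster concluded that the barrier should therefore be reduced against that of a ring without the hydroxyl groups. On the geometry, the forecaster argued that the supported charge separation and a stable product should keep the stretch of the breaking bond moderate. Its committed guess for the position of the transition state was central.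

We turn to the calculation, and we begin with the geometry. The calculation gives C3-C6 at 1.58 Å at the reactant end of the path, and then C3-C6 at 2.13 Å at the transition state. The saddle point carries a single imaginary frequency of 700i cm-1, and the path runs in one stage.

How far has the ring bond gone at that point? A word on the convention: bond orders are Wiberg bond orders in the IAO basis and charges are IAO charges, at B3LYP-D3(BJ)/def2-SVP. The calculation gives a C3-C6 bond order of 0.37 at the transition state, and C3-C6 has made 59% of its change in bond order. Around the rest of the ring the calculation finds a C3-C4 bond order of 1.24, a C1-C4 bond order of 1.39 and a C6-C1 bond order of 1.32.

What about the charge at the two ends of the breaking bond? The calculation shows C3 with a charge of 0.36 e at the reactant end of the path and C6 with a charge of 0.31 e. At the saddle point it shows C3 with a charge of 0.34 e at the transition state and C6 with a charge of 0.29 e.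

Now we need the energies, and again the convention comes in: energies are given in electronic energy at M06-2X/def2-TZVP//B3LYP-D3(BJ)/def2-SVP in the gas phase, unless something else is named, and a barrier is counted from the minimum at the reactant end of the path. For the opening of the ring the calculation gives a 34.7 kcal/mol barrier in electronic energy above the minimum at the reactant end of the path at M06-2X/def2-TZVP//B3LYP-D3(BJ)/def2-SVP in the gas phase. For the whole step it gives a reaction energy of -5.6 kcal/mol in electronic energy between the minima at the two ends of the path at M06-2X/def2-TZVP//B3LYP-D3(BJ)/def2-SVP in the gas phase.

That leaves the verdicts, which we take item by item. On the length of the breaking bond: the blind forecast of 2.08 Å for C3-C6 at the transition state came out 0.05 Å too short, which counts as a hit. On the position along the path: the blind forecast that the transition state would be central holds: this is a central transition state. On the height of the climb: the blind forecast of 24.0 kcal/mol for the barrier in electronic energy above the minimum at the reactant end of the path at M06-2X/def2-TZVP//B3LYP-D3(BJ)/def2-SVP in the gas phase came out 10.7 kcal/mol too low.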